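Start with this step, `O[C@@H](Cc1ccccc1)C[C:3](CCc1ccccc1)=[O:7].[IrH+:1]1<-2<-3<-4<-5(<-[c]6([c-]2(C)[c]5(C)[c]3(C)[c]46C)C)<-[NH2:5]CC[N:4]1S(c1ccc(cc1)C)(=O)=O>>O[C@@H](Cc1ccccc1)C[C@@H:3](CCc1ccccc1)[OH:7].[Ir+:1]1<-2<-3<-4<-5([NH:5]CC[N:4]1S(=O)(=O)c1ccc(cc1)C)<-[c]1(C)[c]2(C)[c]5(C)[c-]4([c]13C)C`, and with what changes in it: as the drawing has it, C3-H1 and O7-H5 form, and Ir1-H1 and N5-H5 break. The drawing shows a transfer of two hydrogens, one from iridium and one from nitrogen, to a carbonyl group. An arrow in the drawing marks a ligand atom that lends electrons to the metal, and arrows from neighbouring carbons stand together for one side-on hold. A neural network potential named OrbMol v2 produced both energies and geometries. In the starting complex Ir1 holds pentamethylcyclopentadienyl and a tosylated ethylenediamine. Ir1 also holds H1, the hydride. On the diamine, N5 holds H5, N4 holds the sulfonyl group, and an ethane bridge joins the nitrogens. The partner is a ketone: C3 carries O7 and a phenylethyl chain, and its other chain runs through a methylene group to a carbon bearing a hydroxyl and a benzyl group. That hydroxyl carbon is a stereocentre in both structures. C3 carries a stereo label only in the end structure, where it has become an alcohol carbon.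

The drawing leaves several things open. Do the ketone and the metal complex stay apart or together? The two drawn molecules make up a single complex at the start and at the end. Does the whole carry a charge? The whole is neutral, as the charges drawn on the metal and on its ring cancel.

How far have the moving hydrogens gone at each point? Ir1-H1 moves from 1.59 Å at the outset to 1.87 Å at the top, and N5-H5 is 1.02 Å at the outset and 1.20 Å at the top. C3-H1 is 1.25 Å at the top and 1.10 Å at the finish, and at the finish O7-H5 reads 0.97 Å. Do they travel in step, or does one run ahead? The hydride still bridges metal and carbon at the transition state, nearer to carbon, while the proton is on the move. How does the proton line up with its donor and acceptor? The angle N5-H5-O7 is 165° at the top, and the saddle-point length of O7-H5 is left out, as the method fixes it less well.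

What happens to the carbonyl bond as it takes up the hydrogens? O7-C3 runs from 1.22 Å at the outset to 1.33 Å at the top and to 1.43 Å at the finish. And how do the nitrogens on the metal respond? Ir1-N5 measures 2.10 Å at the top, against 2.16 Å at the outset and 1.97 Å at the finish, and Ir1-N4 moves from 2.13 Å at the outset to 2.09 Å at the top and to 2.03 Å at the finish.

What does all this cost? OrbMol v2 aims to copy ωB97M-V/def2-TZVPD, and a small network trained at that level on like steps corrected the electronic energies. Zero-point energy is missing from the electronic energies, and a hydrogen moves in this step. Gas-phase electronic energy is meant, counted from the first minimum. From there the step takes a climb of 18.2 kcal/mol to the saddle point. A single arrangement and conformer of the partners was followed, and a lower one may exist. The end lies 3.1 kcal/mol above the start, and the finish faces a barrier of 15.1 kcal/mol for the way back. This is a single step of the cycle, from a complex taken as already formed.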